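Let us put the step on the board and read it slowly: `CS/[CH:9]=[CH:4]/[CH:6]=[CH2:5].C1COC([CH:3]=[O:7])O1>>CS[C@H:9]1[CH:4]=[CH:6][CH2:5][C@H:3](C2OCCO2)[O:7]1`. We begin with what sits on the reacting atoms. C9 carries the methylthio group and stands at one end of the chain C9, C4, C6, C5, while C5 at the other end is a bare methylene end. On the second molecule, C3 is the aldehyde carbon, double-bonded to O7, and its other neighbour is a carbon of the dioxolane ring.

Reading across to the product, we see a new six-membered ring that contains O7. C5-C3 forms and C9-O7 forms. C3-O7 drops to a single bond, C5-C6 and C4-C9 each drop to a single bond, and C6-C4 rises to a double bond.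

As drawn, from left to right, this step is a hetero-Diels-Alder reaction of a diene with a heterodienophile.

From the structures one would expect the methylthio group to make the diene nucleophilic. The forecaster reasoned that C5 should pair with the electrophilic carbon C3. It reasoned that O7 should pair with C9. That pairing should lower the barrier, but an uncatalyzed aldehyde addition in the gas phase would still need activation. For the energy of the whole step, the forecaster reasoned that two pi bonds would be traded for two sigma bonds. It thought the strong carbonyl pi bond should reduce the gain. It expected the lost conjugation between sulfur and the diene to be a further cost.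

Now we need a convention before we quote anything: unless something else is named, an energy here is an electronic energy at ωB97M-V/def2-TZVP on geometries from B3LYP-D3(BJ)/def2-SVP in the gas phase and a barrier is counted from the separated molecules. The saddle point we want is exo, and the reacting atoms form a ring of six atoms. For this structure the calculation gives a 14.2 kcal/mol barrier in electronic energy above the separated molecules at ωB97M-V/def2-TZVP//B3LYP-D3(BJ)/def2-SVP in the gas phase. On the height of this climb, the blind forecast of 22.0 kcal/mol for the barrier in electronic energy above the separated molecules at ωB97M-V/def2-TZVP//B3LYP-D3(BJ)/def2-SVP in the gas phase lies 7.8 kcal/mol over the calculated value.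

Next we ask what the method of the energy does to that number. Keeping the structures of the saddle point and of the minima on both sides as B3LYP-D3(BJ)/def2-SVP gave them, the barrier in electronic energy above the separated molecules in the gas phase is 8.1 kcal/mol at B3LYP-D3(BJ)/def2-SVP, 13.1 kcal/mol at B3LYP-D3(BJ)/def2-TZVP, 12.5 kcal/mol at M06-2X/6-311+G(d,p), 6.1 kcal/mol at PBE0-D3(BJ)/def2-SVP and 14.2 kcal/mol at ωB97M-V/def2-TZVP. We can take these one at a time against the reference. Set against B3LYP-D3(BJ)/def2-SVP, B3LYP-D3(BJ)/def2-TZVP//B3LYP-D3(BJ)/def2-SVP raises the barrier, counted from the separated molecules, by 5.0 kcal/mol; both barriers are in electronic energy in the gas phase. The second comparison is of the same kind: set against B3LYP-D3(BJ)/def2-SVP, M06-2X/6-311+G(d,p)//B3LYP-D3(BJ)/def2-SVP raises the barrier, counted from the separated molecules, by 4.4 kcal/mol; both barriers are in electronic energy in the gas phase. And the third: set against B3LYP-D3(BJ)/def2-SVP, PBE0-D3(BJ)/def2-SVP//B3LYP-D3(BJ)/def2-SVP lowers the barrier, counted from the separated molecules, by 2.0 kcal/mol; both barriers are in electronic energy in the gas phase.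

Last comes the medium around the molecules. Going from the gas phase to a conductor-like polarizable continuum model of toluene at B3LYP-D3(BJ)/def2-SVP, in electronic energy, raises the barrier, counted from the separated molecules, by 1.1 kcal/mol. Alongside it, going from the gas phase to the SMD (solvation model based on density) continuum model of toluene at B3LYP-D3(BJ)/def2-SVP, in electronic energy, raises the barrier, counted from the separated molecules, by 1.3 kcal/mol. We then switch solvent and keep the same pair of models: going from the gas phase to a conductor-like polarizable continuum model of acetonitrile at B3LYP-D3(BJ)/def2-SVP, in electronic energy, raises the barrier, counted from the separated molecules, by 1.9 kcal/mol. For its partner model, going from the gas phase to the SMD (solvation model based on density) continuum model of acetonitrile at B3LYP-D3(BJ)/def2-SVP, in electronic energy, raises the barrier, counted from the separated molecules, by 2.2 kcal/mol.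

Where does the step lead? The path ends with a reaction energy of -23.4 kcal/mol in electronic energy between the minima at the two ends of the path at ωB97M-V/def2-TZVP//B3LYP-D3(BJ)/def2-SVP in the gas phase. The geometry's own method gives a reaction energy of -19.7 kcal/mol in electronic energy between the minima at the two ends of the path at B3LYP-D3(BJ)/def2-SVP in the gas phase. The two sides also show a reaction energy of -35.0 kcal/mol in electronic energy between the separate, relaxed molecules of the two sides at ωB97M-V/def2-TZVP//B3LYP-D3(BJ)/def2-SVP in the gas phase. The blind forecast of -20.0 kcal/mol for the reaction energy in electronic energy between the separate, relaxed molecules of the two sides at ωB97M-V/def2-TZVP//B3LYP-D3(BJ)/def2-SVP in the gas phase lies 15.0 kcal/mol over the calculated value.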